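Two bonds have to break in `COC(=O)[C:6]1=[C:7](c2ccccc2F)[CH2:5][N:8]=[N:3][CH2:4]1>>COC(=O)[C:6]([C:7](c1ccccc1F)=[CH2:5])=[CH2:4].[N:8]#[N:3]`: C5-N8 and C4-N3. I read the rest off the drawing. The ring as drawn has six atoms: C4, C6, C7, C5, N8 and N3. C6 carries the ester group and C7 carries the fluorophenyl group. C7-C6 drops to a single bond. C5-C7 rises to a double bond. C6-C4 rises to a double bond. N3-N8 rises to a triple bond. The step drawn here, read from left to right, is a retro-Diels-Alder loss of dinitrogen from a 3,6-dihydropyridazine to a diene.

I take the saddle point and the minima on both sides as optimised at B3LYP-D3(BJ)/def2-SVP. Every other level I use is a single point on those same geometries. So I have two questions. How high is the barrier at each level? How far does each level stand from the geometry's own level?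

What follows is electronic energy at B3LYP-D3(BJ)/def2-SVP in the gas phase wherever nothing else is named, with each barrier counted from the reactant at its lowest located minimum. The geometry's own level is my reference. The calculation gives a barrier of 12.0 kcal/mol in electronic energy above the reactant at its lowest located minimum at B3LYP-D3(BJ)/def2-SVP in the gas phase. Now I change the basis set alone. That gives a barrier of 11.3 kcal/mol in electronic energy above the reactant at its lowest located minimum at B3LYP-D3(BJ)/6-31G(d)//B3LYP-D3(BJ)/def2-SVP in the gas phase. Three other functionals remain, and I take them one at a time. The next single point brings a barrier of 13.4 kcal/mol in electronic energy above the reactant at its lowest located minimum at M06-2X/def2-TZVP//B3LYP-D3(BJ)/def2-SVP in the gas phase. Then I note a barrier of 14.4 kcal/mol in electronic energy above the reactant at its lowest located minimum at PBE0-D3(BJ)/def2-TZVP//B3LYP-D3(BJ)/def2-SVP in the gas phase. My final single point gives a barrier of 15.8 kcal/mol in electronic energy above the reactant at its lowest located minimum at ωB97X-D/6-311+G(d,p)//B3LYP-D3(BJ)/def2-SVP in the gas phase.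

Now the two sides as separate molecules. What lies between the ring and the open-chain diene plus dinitrogen? I write these down in the same order. I begin with a reaction energy of -27.1 kcal/mol in electronic energy between the separate, relaxed molecules of the two sides at B3LYP-D3(BJ)/def2-SVP in the gas phase. The basis-set swap gives a reaction energy of -26.2 kcal/mol in electronic energy between the separate, relaxed molecules of the two sides at B3LYP-D3(BJ)/6-31G(d)//B3LYP-D3(BJ)/def2-SVP in the gas phase. Then I have a reaction energy of -34.0 kcal/mol in electronic energy between the separate, relaxed molecules of the two sides at M06-2X/def2-TZVP//B3LYP-D3(BJ)/def2-SVP in the gas phase. Next stands a reaction energy of -23.3 kcal/mol in electronic energy between the separate, relaxed molecules of the two sides at PBE0-D3(BJ)/def2-TZVP//B3LYP-D3(BJ)/def2-SVP in the gas phase. My final entry is a reaction energy of -30.0 kcal/mol in electronic energy between the separate, relaxed molecules of the two sides at ωB97X-D/6-311+G(d,p)//B3LYP-D3(BJ)/def2-SVP in the gas phase.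

Now the second question. I hold each single point against the reference, in the same order. I begin with the basis-set swap. Set against B3LYP-D3(BJ)/def2-SVP, B3LYP-D3(BJ)/6-31G(d)//B3LYP-D3(BJ)/def2-SVP moves the barrier, counted from the reactant at its lowest located minimum, by 0.6 kcal/mol, which counts as about the same, both in electronic energy in the gas phase. I turn to the next functional. Set against B3LYP-D3(BJ)/def2-SVP, M06-2X/def2-TZVP//B3LYP-D3(BJ)/def2-SVP raises the barrier, counted from the reactant at its lowest located minimum, by 1.4 kcal/mol, both in electronic energy in the gas phase. Then the one after it. Set against B3LYP-D3(BJ)/def2-SVP, PBE0-D3(BJ)/def2-TZVP//B3LYP-D3(BJ)/def2-SVP raises the barrier, counted from the reactant at its lowest located minimum, by 2.5 kcal/mol, both in electronic energy in the gas phase. One level remains on my list. Set against B3LYP-D3(BJ)/def2-SVP, ωB97X-D/6-311+G(d,p)//B3LYP-D3(BJ)/def2-SVP raises the barrier, counted from the reactant at its lowest located minimum, by 3.8 kcal/mol, both in electronic energy in the gas phase.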